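Which bonds have to be made and broken in `c1coc(S[C:4]([O:2][CH2:3][CH:1]=[CH2:5])=[S:8])n1>>c1coc(S[C:4](=[O:2])[S:8][CH2:5][CH:1]=[CH2:3])n1`? S8-C5 forms and O2-C3 breaks.

The step drawn here, read from left to right, is a concerted [3,3] rearrangement of an O-allylic thiono compound to the S-allylic thiolo compound.

What does the reactant carry at its reacting atoms? C4 has three neighbours: O2, S8 through a double bond, and a second sulfur that links it to a carbon of a five-membered ring. That ring carbon stands between the ring oxygen and the ring nitrogen. O2 carries a three-carbon chain, in which C3 is the methylene carbon bonded to O2, C1 bears one hydrogen, and C5 is the methylene end of the C1-C5 double bond.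

What is new in the product? S8 now carries the chain through C5. C4-O2 rises to a double bond and S8-C4 drops to a single bond. C3-C1 rises to a double bond and C1-C5 drops to a single bond, and C3 is now the methylene end.

Which ring belongs to the saddle point? There S8, C4, O2, C3, C1 and C5 form a ring of six atoms, in a boat shape.

Geometries from B3LYP-D3(BJ)/def2-SVP; on them electronic energies in the gas phase, barriers from the reactant at its lowest located minimum. Between M06-2X/def2-TZVP and ωB97M-V/def2-TZVP this step's barrier moves by -1.2 kcal/mol: from 29.9 kcal/mol to 28.7 kcal/mol. Of its class 201 steps are computed alike: for them that move has a median of -1.1 kcal/mol, and eight of ten lie between -1.5 kcal/mol and -0.6 kcal/mol: this step lies inside that span. An estimate for a next step of the class computed alike: its barrier at M06-2X/def2-TZVP and the class's median on top, 0.5 kcal/mol either way, for the barrier at ωB97M-V/def2-TZVP; eight of ten or more of the counted steps bear that out. Taken as it is, this step's barrier at M06-2X/def2-TZVP misses the one at ωB97M-V/def2-TZVP by 1.2 kcal/mol; once the median is added the distance is 0.1 kcal/mol (the sum: 28.8 kcal/mol): within the allowance. This step does not belong to the 201 steps counted.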